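The question is which bonds change in the step `C[C:7]1=[N:8][CH:2]([OH:5])ON1>>C[C:7]1([OH:5])NO[CH:2]=[N:8]1` and what barrier that step carries. C7-O5 must form and C2-O5 must break, while C7-N8 drops to a single bond and C2-N8 rises to a double bond. Its class: steps of two public data sets, computed anew, in which bonds between the same elements form, break and change their order in the same pattern. The reactant is one neutral molecule built on a five-membered ring. Going round that ring, the atoms are C7, N8, C2, a ring oxygen and a ring nitrogen, and the ring nitrogen closes back onto C7. The ring oxygen and the ring nitrogen are bonded directly to each other, and the ring nitrogen carries one hydrogen. C7 carries a methyl group and no hydrogen, and it is joined to N8 by the double bond of the ring. N8 has only its two ring neighbours, C7 and C2, and carries no hydrogen. C2 is a saturated ring carbon: it bears one hydrogen and a hydroxyl group, whose oxygen is O5, and its other two bonds run to N8 and to the ring oxygen. No second molecule takes part, and no atom enters or leaves, so this is an isomerisation in which the hydroxyl group changes carbon. At the saddle point, the reacting atoms C2, N8, C7 and O5 form a ring of four atoms. What is new in the product is the hydroxyl group on C7, which now also bears the methyl group, and the double bond from C2 to N8, with C2 keeping its hydrogen and its ring oxygen. On geometries from B3LYP-D3(BJ)/def2-SVP throughout: electronic energies in the gas phase, with barriers from the minimum at the reactant end of the path. At B3LYP/def2-SVP this step's barrier is 61.8 kcal/mol, at B3LYP-D3(BJ)/def2-SVP 61.2 kcal/mol: a move by -0.6 kcal/mol. Over 72 steps of the class, computed alike, that change has a median of -0.7 kcal/mol; its middle eight tenths run from -1.3 kcal/mol to -0.2 kcal/mol: this step lies inside that span. In eight of ten or more of these steps the class's median, added to the barrier at B3LYP/def2-SVP, gave the barrier at B3LYP-D3(BJ)/def2-SVP to within 0.6 kcal/mol: on a next step of the class computed alike allow for that much. For this step too the sum came within the allowance: 61.1 kcal/mol, 0.1 kcal/mol from its barrier at B3LYP-D3(BJ)/def2-SVP; with nothing added the two barriers lie 0.6 kcal/mol apart; this step is one of the 72 steps counted.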